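The reactant `[H]/N=[C:9]1\[N:3]=[N:4][N:1]=[C:7]1C` is a ring of five atoms as drawn. C9 and C7 are the two ring carbons and they are joined directly. C9 carries an imine group outside the ring, with a hydrogen on its nitrogen, and C7 carries a methyl group. The other three ring members are nitrogens in a row: N3 is bonded to C9, N4 stands in the middle, and N1 is bonded to C7. The product `C[C-:7]=[N+:1]=[N:4][N:3]=[C:9]=N` is an open chain. The methyl group still sits on C7, which now bears a formal negative charge, and its neighbour N1 bears a formal positive charge. At the other end of the chain C9 is drawn with two double bonds, one to N3 and one to the outer nitrogen.

Comparison of the two drawings shows what must happen. C9-C7 breaks, and this is the one bond that is lost; no bond forms. The remaining ring bonds stay in place as the backbone of the chain, and the drawings redistribute their double bonds: C9-N3 rises to a double bond, N4-N3 drops to a single bond, and N4-N1 rises to a double bond. The reacting atoms make up the ring of five atoms that opens.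

Several things remain open. How long is C9-C7 at successive points of the path, and what is its bond order there? Where on the path does the transition state lie? Do the bond changes come in one go or in separate phases? How high is the barrier?

Two conventions are needed for the answers: charges are IAO charges and bond orders are Wiberg bond orders in the IAO basis; and unless something else is named, an energy here is an electronic energy at B3LYP-D3(BJ)/def2-SVP in the gas phase, and a barrier is counted from the minimum at the reactant end of the path.

The place to look is the link between the two ring carbons. Near the reactant end, at 1% of the stretch of the path in which the bonds change the electronic energy at B3LYP-D3(BJ)/def2-SVP in the gas phase is 10.9 kcal/mol above the minimum at the reactant end of the path, with C9-C7 at 1.60 Å (bond order 0.92). The same bond is examined again close to the middle of the stretch, where at 49% of that stretch the energy is 52.0 kcal/mol, with C9-C7 at 2.06 Å (bond order 0.55). In the calculation, C9-C7 reaches half of its change at 52% of the stretch of the path in which the bonds change.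

Next comes the position of the saddle point. On the computed path, the transition state comes at 72% of that stretch, and judged by how far the bond changes have come, the transition state is late. As for the sequence of events, along the path the bonds change in one stage.

What remains is the height of the climb. The ring opening has a 59.9 kcal/mol barrier in electronic energy above the minimum at the reactant end of the path at B3LYP-D3(BJ)/def2-SVP in the gas phase. A single-point energy on the same geometries yields a 69.5 kcal/mol barrier in electronic energy above the minimum at the reactant end of the path at ωB97M-V/def2-TZVP//B3LYP-D3(BJ)/def2-SVP in the gas phase.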